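What sits on the reacting atoms, as you see them drawn? Read it off the reaction: `C[C:1](C)=[C:4]=O.O=[C:8]=[CH:5]c1cccs1>>C[C:1]1(C)[C:4](=O)[CH:5](c2cccs2)[C:8]1=O`. As drawn, from left to right, this step is a [2+2] cycloaddition of two ketenes to a cyclobutane-1,3-dione. Start with the ketene on the left. C1 carries two methyl groups and no hydrogen, and a double bond ties it to C4, the central carbon, which carries the oxygen. Now the ketene on the right. C5 carries one hydrogen and a thiophene ring, attached through the ring carbon next to sulfur, and a double bond ties it to C8, which carries the oxygen. Which atoms end up joined? C1 bonds to C8, and C4 bonds to C5, so two new carbon-carbon bonds form, C1-C8 and C4-C5. Meanwhile C1-C4 drops to a single bond, and C5-C8 drops to a single bond as well. What do you have in the product? A four-membered ring of carbon atoms, with the carbonyl carbons C4 and C8 facing each other across it. C1 now bears both methyl groups, and C5 bears its hydrogen and the thiophene ring. Both barriers are electronic energies in the gas phase, counted from the separated molecules, on geometries from B3LYP-D3(BJ)/def2-SVP. This step's barrier is 9.8 kcal/mol at M06-2X/def2-TZVP and 9.5 kcal/mol at ωB97M-V/def2-TZVP: it moves by -0.3 kcal/mol. Eight of ten of the 51 steps of its class computed alike show a move between -1.4 kcal/mol and +0.1 kcal/mol, with a median of -0.4 kcal/mol: this step lies inside that span. In the median the class hardly moves, by -0.4 kcal/mol: what matters is the allowance; what carries over to a next step computed alike is the barrier at M06-2X/def2-TZVP plus the class's median, with an allowance of 1.0 kcal/mol, as an estimate of the barrier at ωB97M-V/def2-TZVP: it held in eight of ten or more of these steps. Left as they are, this step's two barriers are 0.3 kcal/mol apart; the sum comes to 9.4 kcal/mol with the median, 0.1 kcal/mol away: within the allowance. This step belongs to the 51 steps counted.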